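`CC[C:4](C)=[N+:3]=[N-:9].C[C:2]#[CH:6]`

Student: My notes quote a single barrier for this cycloaddition; what does the number look like at other levels of theory?

Tutor: Begin with the ring in which the bonds change. At the saddle point the reacting atoms C4, N3, N9, C2 and C6 form a ring of five atoms. Three of them come from the diazo compound `CC[C:4](C)=[N+:3]=[N-:9]`, in which C4 bears an ethyl and a methyl group and is joined through N3 to the terminal N9. The other two come from the alkyne `C[C:2]#[CH:6]`, where C2 bears a methyl group and C6 a hydrogen. In the product `CC[C@@:4]1(C)[N:3]=[N:9][C:2](C)=[CH:6]1` two bonds are new: C4-C6 forms, and N9-C2 forms. The drawn structures show the remaining changes as well. C4-N3 drops to a single bond, and the triple bond C6-C2 is drawn as a double bond in the product. The whole step is `CC[C:4](C)=[N+:3]=[N-:9].C[C:2]#[CH:6]>>CC[C@@:4]1(C)[N:3]=[N:9][C:2](C)=[CH:6]1`.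

Now to the energies, and to a convention that we need once: unless something else is named, an energy here is an electronic energy at B3LYP-D3(BJ)/def2-SVP in the gas phase, and a barrier is counted from the separated molecules. The saddle point and the minima on both sides were optimised at that level, and every other level is a single point on those structures. Two questions are open. How high is the barrier at each of the other levels? And which way, and by how much, does each differ from the geometry's own level?

The starting number is a barrier of 10.3 kcal/mol in electronic energy above the separated molecules at B3LYP-D3(BJ)/def2-SVP in the gas phase. Taking the levels name by name, the next one yields a barrier of 9.8 kcal/mol in electronic energy above the separated molecules at PBE0-D3(BJ)/def2-SVP//B3LYP-D3(BJ)/def2-SVP in the gas phase. After it stands a barrier of 13.1 kcal/mol in electronic energy above the separated molecules at M06-2X/6-311+G(d,p)//B3LYP-D3(BJ)/def2-SVP in the gas phase. Then there is a barrier of 13.7 kcal/mol in electronic energy above the separated molecules at ωB97X-D/6-311+G(d,p)//B3LYP-D3(BJ)/def2-SVP in the gas phase. With the other basis set, the calculation finds a barrier of 15.4 kcal/mol in electronic energy above the separated molecules at ωB97X-D/def2-TZVP//B3LYP-D3(BJ)/def2-SVP in the gas phase. The list of barriers closes with a barrier of 13.4 kcal/mol in electronic energy above the separated molecules at ωB97M-V/def2-TZVP//B3LYP-D3(BJ)/def2-SVP in the gas phase.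

Now the second question, the shifts against the geometry's own level, in the same order. In electronic energy in the gas phase, the change from B3LYP-D3(BJ)/def2-SVP to PBE0-D3(BJ)/def2-SVP//B3LYP-D3(BJ)/def2-SVP moves the barrier, counted from the separated molecules, by 0.6 kcal/mol, which counts as about the same. In electronic energy in the gas phase, the change from B3LYP-D3(BJ)/def2-SVP to M06-2X/6-311+G(d,p)//B3LYP-D3(BJ)/def2-SVP raises the barrier, counted from the separated molecules, by 2.8 kcal/mol. In electronic energy in the gas phase, the change from B3LYP-D3(BJ)/def2-SVP to ωB97X-D/6-311+G(d,p)//B3LYP-D3(BJ)/def2-SVP raises the barrier, counted from the separated molecules, by 3.4 kcal/mol. In electronic energy in the gas phase, the change from B3LYP-D3(BJ)/def2-SVP to ωB97X-D/def2-TZVP//B3LYP-D3(BJ)/def2-SVP raises the barrier, counted from the separated molecules, by 5.1 kcal/mol. And finally, in electronic energy in the gas phase, the change from B3LYP-D3(BJ)/def2-SVP to ωB97M-V/def2-TZVP//B3LYP-D3(BJ)/def2-SVP raises the barrier, counted from the separated molecules, by 3.1 kcal/mol.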